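I need the bonds that change in this step: `O=[C:5]1[CH2:1][C@@:4](C2CCCC2)(C(F)(F)F)[O:3]1>>O=[C:5]=[CH2:1].FC(F)(F)[C:4](C1CCCC1)=[O:3]`. C1-C4 breaks. O3-C5 breaks. C1-C5 rises to a double bond. C4-O3 rises to a double bond. Now I read the left side. The reactant holds a four-membered ring. Its members are C1, C4, O3 and C5. C1 is a methylene carbon. C5 carries the outer oxygen. C4 carries the trifluoromethyl group and a cyclopentane ring. On the right side, the ring is gone and there are two molecules. C1 and C5 leave with the outer oxygen as the ketene. C4 and O3 leave with both substituents as the carbonyl compound.

The step drawn here, read from left to right, is a [2+2] cycloreversion of a beta-lactone to a ketene and a carbonyl compound.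

That settles the structures, so I turn to the energies. I work with the saddle point and the minima on both sides as optimised at B3LYP-D3(BJ)/def2-SVP. Every other level I use is a single point on those structures. Three questions are open. How high is the saddle point? What is the energy of the whole step? How far do these two numbers differ from level to level?

Barriers are counted from the reactant at its lowest located minimum; unless something else is named they are given in electronic energy, in the gas phase, at B3LYP-D3(BJ)/def2-SVP. I begin at the level of the optimisation, where the step has a 54.3 kcal/mol barrier in electronic energy above the reactant at its lowest located minimum at B3LYP-D3(BJ)/def2-SVP in the gas phase. For the whole step, the calculation has a 33.1 kcal/mol reaction energy in electronic energy between the separate, relaxed molecules of the two sides at B3LYP-D3(BJ)/def2-SVP in the gas phase. I note both numbers and move on.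

I take the basis set next, and here the step has a 51.0 kcal/mol barrier in electronic energy above the reactant at its lowest located minimum at B3LYP-D3(BJ)/def2-TZVP//B3LYP-D3(BJ)/def2-SVP in the gas phase. I want the shift against my starting level. Going from B3LYP-D3(BJ)/def2-SVP to B3LYP-D3(BJ)/def2-TZVP//B3LYP-D3(BJ)/def2-SVP, in electronic energy in the gas phase, lowers the barrier, counted from the reactant at its lowest located minimum, by 3.3 kcal/mol. The two sides of the reaction are separated by a 25.7 kcal/mol reaction energy in electronic energy between the separate, relaxed molecules of the two sides at B3LYP-D3(BJ)/def2-TZVP//B3LYP-D3(BJ)/def2-SVP in the gas phase.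

One level remains, and there the saddle point stands at a 57.7 kcal/mol barrier in electronic energy above the reactant at its lowest located minimum at M06-2X/def2-TZVP//B3LYP-D3(BJ)/def2-SVP in the gas phase. Again I check the shift. Going from B3LYP-D3(BJ)/def2-SVP to M06-2X/def2-TZVP//B3LYP-D3(BJ)/def2-SVP, in electronic energy in the gas phase, raises the barrier, counted from the reactant at its lowest located minimum, by 3.4 kcal/mol. I finish with the whole step, which comes to a 32.1 kcal/mol reaction energy in electronic energy between the separate, relaxed molecules of the two sides at M06-2X/def2-TZVP//B3LYP-D3(BJ)/def2-SVP in the gas phase.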